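Seeing `[CH:6]#[N+:7][S-:1].CC[C:8](C=O)=[CH2:9]>>CC[C@@:8]1(C=O)[CH:6]=[N:7][S:1][CH2:9]1`, the forecaster thought of a reactive nitrile sulfide meeting an activated alkene. The step drawn here, read from left to right, is a 1,3-dipolar cycloaddition of a nitrile sulfide to an alkene. Partner A is `[CH:6]#[N+:7][S-:1]`, which bears S1, C6 and N7, and partner B is `[CH2:9]=[C:8](C=O)CC`, which bears C8 and C9.

What can be read off the drawing before anything is assumed? C8 carries an ethyl group and an aldehyde group, and C9 is the methylene end of the alkene. C6 and S1 are the two ends of partner A. C6-C8 and S1-C9 are the new bonds, C6-N7 drops from a triple to a double bond, and C8-C9 drops to a single bond. The product holds a five-membered ring. All three heavy atoms of partner A and both alkene carbons enter that ring.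

What has to be known beyond the drawing? Three things: how high the climb is, how long the new bonds are at the transition state, and where on the path that state sits.

On the height, the forecaster reasoned that partner A was reactive and that partner B was activated; it concluded that the barrier should be low. On the position, the transition state should sit early, with both partners still largely in their reactant geometries. On the lengths, the forecaster judged C8 to be the less electrophilic alkene carbon, and it expected C6-C8 to stay long for that reason. The forecaster reasoned that a forming sulfur-carbon bond would be intrinsically long, and it expected the two distances to end up numerically similar.

Each of these claims needs a number. Is there a single saddle point at all? In the calculation the path runs in one stage, and the saddle point has a single imaginary frequency of 336i cm-1. Its shape is s-trans: the oxygen of the non-reacting carbonyl group on C8 lies on the side of its bond to C8 away from the double bond C8-C9.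

How high is it, then? Before any energy can count, its terms must be fixed: unless something else is named, an energy here is an electronic energy at M06-2X/def2-TZVP on geometries from B3LYP-D3(BJ)/def2-SVP in the gas phase, and a barrier is counted from the separated molecules. The calculation gives a barrier in electronic energy above the separated molecules at M06-2X/def2-TZVP//B3LYP-D3(BJ)/def2-SVP in the gas phase that comes to 6.9 kcal/mol. The blind forecast of 10.0 kcal/mol for the barrier in electronic energy above the separated molecules at M06-2X/def2-TZVP//B3LYP-D3(BJ)/def2-SVP in the gas phase came out 3.1 kcal/mol too high. The whole step comes with a -42.7 kcal/mol reaction energy in electronic energy between the separate, relaxed molecules of the two sides at M06-2X/def2-TZVP//B3LYP-D3(BJ)/def2-SVP in the gas phase.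

Which pair of frontier orbitals has to be looked at? Partner A has the HOMO of partner A at -6.3 eV at B3LYP-D3(BJ)/def2-SVP and the LUMO of partner A at -0.7 eV at B3LYP-D3(BJ)/def2-SVP. Partner B has the HOMO of partner B at -7.1 eV at B3LYP-D3(BJ)/def2-SVP and the LUMO of partner B at -1.8 eV at B3LYP-D3(BJ)/def2-SVP. The gap from the HOMO of partner B to the LUMO of partner A at B3LYP-D3(BJ)/def2-SVP, 6.4 eV, is larger than the gap from the HOMO of partner A to the LUMO of partner B at B3LYP-D3(BJ)/def2-SVP, 4.5 eV.

Does charge cross between the partners on the way up? The terms need fixing here too: bond orders are Wiberg bond orders in the IAO basis and charges are IAO charges, at B3LYP-D3(BJ)/def2-SVP. Partner A has given up 0.09 e of charge at the transition state, and partner B has taken up 0.09 e of charge at the transition state. The sulfur end can be checked on its own: S1 shows a charge of -0.09 e on S1 at the reactant end of the path and a charge of 0.07 e on S1 at the transition state.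

Now the lengths, one bond at a time. The optimised structure has a C6-C8 distance of 2.29 Å. The forecast of 2.45 Å for C6-C8 came out 0.16 Å too long. For the other new bond the transition state has an S1-C9 distance of 2.64 Å. The forecast of 2.40 Å for S1-C9 came out 0.24 Å too short. Against what should these distances be measured? The path ends with a C6-C8 distance of 1.54 Å at the product end of the path and an S1-C9 distance of 1.85 Å. How is the motion across the saddle point shared out? C6-C8 makes up 76% of the stretching of the two forming bonds in the imaginary mode, and S1-C9 makes up 24% of the stretching of the two forming bonds in the imaginary mode.

Distances alone leave open how much bonding there is. What do the bond orders say? The new bonds have a C6-C8 bond order of 0.24 at the transition state and an S1-C9 bond order of 0.32. C6-C8 stands at 25% of its change in bond order, and S1-C9 stands at 32% of its change in bond order. The bonds inherited from the reactants stand at a C6-N7 bond order of 2.26 and a C8-C9 bond order of 1.54. Where, then, does the saddle point sit on the path? The two forming bonds have made 29% of their change in bond order on average, with a synchronicity of 0.87 at the transition state. The blind forecast that the transition state would be early holds: the saddle point is early.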